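How high is the barrier of this epoxide's step, and what can I carry over to a further step of the same sort?

Let us begin with the drawing, `CC(=O)[C:9]1([O:1]C)[O:2][CH:6]1O>>CC(=O)[C:9](=[O:2])[CH:6](O)[O:1]C`, where C9 carries a methoxy group through O1 and also an acetyl group, while its neighbour C6 carries a hydroxyl group and one hydrogen. A carbon-oxygen bond forms, two carbon-oxygen bonds break and a carbon-oxygen single bond becomes a double bond: this step and the other members of its class, steps that start from one molecule, taken from two public data sets and computed anew, share this pattern of bonds. Membership goes by the changing bonds and by which of them share an atom, not by what else the molecule bears; the largest member has 10 non-hydrogen atoms.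

Now go through the step patiently, one bond at a time. The reactant is an epoxide, and its three-membered ring is made up of C9, C6 and O2. C9 has four bonds to non-hydrogen atoms: O1, O2, C6 and the acetyl carbon. C6 is bonded to O2, C9 and the hydroxyl oxygen. C6-O2 breaks, and this opens the epoxide. C9-O1 breaks as well, which takes the methoxy group off C9. C6-O1 forms, and C9-O2 rises to a double bond. At the saddle point the reacting atoms C6, O1, C9 and O2 form a ring of four atoms. The product is an open chain: C9 is now a ketone carbon beside the acetyl carbonyl, and C6 bears the methoxy group, the hydroxyl group and its hydrogen.

Both barriers count from the minimum at the reactant end of the path, at B3LYP-D3(BJ)/def2-SVP in the gas phase, with geometries and harmonic frequencies of that level; in this class one molecule passes through the saddle point. No vibration is ever at rest; what all of them keep at absolute zero is the zero-point energy, and its change enters the barrier. The electronic barrier of this step, 27.3 kcal/mol, becomes 24.5 kcal/mol with zero-point energy: the correction amounts to -2.8 kcal/mol. 110 of this class's steps give a median correction of -2.7 kcal/mol; their middle four fifths span -3.4 kcal/mol to -1.6 kcal/mol; the step told here lies inside that range. On a further step of the class take 2.7 kcal/mol off the electronic barrier and keep a margin of 1.1 kcal/mol: that held in at least four of five counted steps. Applied here the rule yields 24.6 kcal/mol, the calculation 24.5 kcal/mol; that leaves 0.1 kcal/mol, which is inside the margin.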